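`C1CC1[C:1]#[N+:7][O-:9].O=C[C:6](Cl)=[CH2:4]`

Student: What happens in this cycloaddition, and how high is its barrier at each of the levels used?

Let us begin with the bonds. C1-C4 forms and O9-C6 forms; these are the two new bonds of the step. C1 is the carbon of `C1CC1[C:1]#[N+:7][O-:9]` that carries the cyclopropyl group, and it is joined through N7 to O9, which has the formal negative charge. C4 is the methylene end of `O=C[C:6](Cl)=[CH2:4]`, and C6 is its neighbour, the carbon with the chlorine and the aldehyde group. C4-C6 drops to a single bond, and C1-N7 drops to a double bond. What remains is `O=C[C@@:6]1(Cl)[O:9][N:7]=[C:1](C2CC2)[CH2:4]1`, where C6 holds the chlorine, the aldehyde group, the ring oxygen and the ring methylene. At the saddle point the reacting atoms form a ring of five atoms, with the aldehyde carbonyl group s-cis to the reacting C4-C6 double bond.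

The structures tell us which bonds change. Two things stay open. How high is the barrier? And by how much does that number differ when another level is applied to the same optimised structures?

Before any energy, one convention: the level is B3LYP-D3(BJ)/def2-SVP in the gas phase and the energies are given in electronic energy, unless something else is named; a barrier is counted from the separated molecules.

For the barrier, the answer is that with the saddle point and the minima on both sides kept as optimised at B3LYP-D3(BJ)/def2-SVP, the barrier in electronic energy above the separated molecules in the gas phase comes to 3.8 kcal/mol at B3LYP-D3(BJ)/def2-SVP, 6.5 kcal/mol at B3LYP-D3(BJ)/def2-TZVP, 8.0 kcal/mol at M06-2X/6-31G(d), 5.9 kcal/mol at PBE0-D3(BJ)/def2-TZVP and 10.9 kcal/mol at ωB97X-D/def2-TZVP.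

Next come the reaction energies, in the same order of levels. At the geometry's own level the step has a reaction energy of -44.3 kcal/mol in electronic energy between the separate, relaxed molecules of the two sides at B3LYP-D3(BJ)/def2-SVP in the gas phase. The same method with the other basis set yields a reaction energy of -40.2 kcal/mol in electronic energy between the separate, relaxed molecules of the two sides at B3LYP-D3(BJ)/def2-TZVP//B3LYP-D3(BJ)/def2-SVP in the gas phase. The third level in the row has a reaction energy of -53.3 kcal/mol in electronic energy between the separate, relaxed molecules of the two sides at M06-2X/6-31G(d)//B3LYP-D3(BJ)/def2-SVP in the gas phase. Then comes a reaction energy of -48.0 kcal/mol in electronic energy between the separate, relaxed molecules of the two sides at PBE0-D3(BJ)/def2-TZVP//B3LYP-D3(BJ)/def2-SVP in the gas phase. The row closes with a reaction energy of -46.0 kcal/mol in electronic energy between the separate, relaxed molecules of the two sides at ωB97X-D/def2-TZVP//B3LYP-D3(BJ)/def2-SVP in the gas phase.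

Now the shifts of the barrier against the geometry's own level, one at a time. Going from B3LYP-D3(BJ)/def2-SVP to B3LYP-D3(BJ)/def2-TZVP//B3LYP-D3(BJ)/def2-SVP, in electronic energy in the gas phase, raises the barrier, counted from the separated molecules, by 2.7 kcal/mol. Going from B3LYP-D3(BJ)/def2-SVP to M06-2X/6-31G(d)//B3LYP-D3(BJ)/def2-SVP, in electronic energy in the gas phase, raises the barrier, counted from the separated molecules, by 4.2 kcal/mol. Going from B3LYP-D3(BJ)/def2-SVP to PBE0-D3(BJ)/def2-TZVP//B3LYP-D3(BJ)/def2-SVP, in electronic energy in the gas phase, raises the barrier, counted from the separated molecules, by 2.1 kcal/mol. Going from B3LYP-D3(BJ)/def2-SVP to ωB97X-D/def2-TZVP//B3LYP-D3(BJ)/def2-SVP, in electronic energy in the gas phase, raises the barrier, counted from the separated molecules, by 7.1 kcal/mol.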